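Problem. An amide and an aldehyde combine in `C[C:4](N)=[O:1].C[CH:2](C)[CH:9]=O>>C[C:4](N)([O:1][CH:9]=O)[CH:2](C)C`. How high is the barrier, and which of the two new bonds, C9-O1 or C2-C4, is further along at the transition state? The convention for the reply comes next. The saddle point and the energies are the RGD1 data set's: electronic energies at B3LYP-D3/TZVP in the gas phase, each side as the set optimised it, each molecule on its own. The set assigned the saddle point to this reaction with a trained classifier and reports no path followed from it at a DFT level. Bond orders (Wiberg, IAO basis) and IAO charges are ours, at B3LYP-D3(BJ)/def2-SVP on the set's geometries.

Solution. What do the drawn structures fix? In the reactants, C4 and O1 are the carbonyl pair of the amide `C[C:4](N)=[O:1]`, while C2 bears two methyl groups and is bonded to the formyl carbon C9 in `C[CH:2](C)[CH:9]=O`. In the product `C[CH:2](C)[C:4](C)(N)[O:1][CH:9]=O`, C9 sits on O1 and C2 sits on C4. Two bonds form, C2-C4 and C9-O1. One bond, C2-C9, breaks. C4-O1 drops to a single bond. The formyl group and the isopropyl group have added across the amide carbonyl.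

What kind of transition state does this require? The four reacting atoms, C2, C9, O1 and C4, form a ring of four atoms there.

How far apart are the atoms in that ring? The optimised saddle point has lengths of 2.43 Å for C2-C4 and 1.55 Å for C9-O1 and 2.15 Å for C2-C9 at the transition state.

How do the two new bonds compare in bond order? On that point, the bond order of C2-C4 at the transition state, 0.25, is smaller than that of C9-O1, 0.67. A bond order alone is only part of the matter; what share of its own change does each bond hold? Here C9-O1 stands at 59% of its change in bond order at the transition state, and C2-C4 stands at 26% of its change in bond order. The breaking bond needs the same check: C2-C9 stands at 61% of its change in bond order.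

What does such a ring cost in energy? The calculation finds a 69.9 kcal/mol barrier above the separate reactants. What separates the two sides? The result is a -2.3 kcal/mol reaction energy. For the back reaction there is a reverse barrier above the product that comes to 72.2 kcal/mol.

The answer: a barrier of 69.9 kcal/mol above the separate reactants at B3LYP-D3/TZVP; C9-O1 further along than C2-C4 at the transition state.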